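Two small molecules stand at the start. One is `N#CC[C:4]#[N+:5][S-:2]`, the dipole: C4 is triple-bonded to N5, N5 carries a formal plus charge, and S2, bonded to N5, carries a formal minus charge. C4 holds the one substituent of this unit, a methylene group that bears a cyano group. S2 stands at the open end and carries nothing else. The partner is `C/[N:1]=[CH:9]/CC(F)F`, with a double bond between N1 and C9. N1 bears a methyl group. C9 bears one hydrogen and a methylene group, and that methylene leads on to a carbon with two fluorines.

The dipole has two ends, C4 and S2, and the double bond has two ends, N1 and C9. Two bonds have to form, one at each end of the dipole, and the atoms can pair up in two ways. One pairing joins C4 to C9 and S2 to N1: `N#CC[C:4]#[N+:5][S-:2].C/[N:1]=[CH:9]/CC(F)F>>C[N:1]1[S:2][N:5]=[C:4](CC#N)[C@H:9]1CC(F)F`.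

The carbon to dipole carbon path: this way round is one of two ways in which these two partners could add; calculation alone does not settle which way such partners take in an experiment.

The other pairing, the carbon to dipole sulfur path, joins C4 to N1 and S2 to C9: `N#CC[C:4]#[N+:5][S-:2].C/[N:1]=[CH:9]/CC(F)F>>C[N:1]1[C:4](CC#N)=[N:5][S:2][C@H:9]1CC(F)F`. Each path takes its name from the dipole atom that bonds to C9.

Each of the drawn products, `C[N:1]1[S:2][N:5]=[C:4](CC#N)[C@H:9]1CC(F)F` and `C[N:1]1[C:4](CC#N)=[N:5][S:2][C@H:9]1CC(F)F`, holds a five-membered ring. In both products C9-N1 drops to a single bond, and C4-N5 is drawn as a double bond. The rings differ in the neighbours of sulfur: on the carbon to dipole carbon path S2 stands between N1 and N5, and on the carbon to dipole sulfur path S2 stands between N5 and C9.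

Three things are open. How far have the new bonds come when each path reaches its transition state? What barrier does each path have? And what separates the two transition states?

Begin with the carbon to dipole carbon path, where C4-C9 and S2-N1 are the new bonds. The optimised structure has 2.12 Å for C4-C9 and 2.61 Å for S2-N1 at the transition state of the carbon to dipole carbon path. How far have these two bonds come in bonding terms? Here by bond order is meant the Wiberg bond order in the IAO basis, at B3LYP-D3(BJ)/def2-SVP. In the calculation, on average the two forming bonds stand at 33% of their change in bond order at the transition state of the carbon to dipole carbon path.

Now the carbon to dipole sulfur path, where C4-N1 and S2-C9 are the new bonds. Its optimised structure has 2.04 Å for C4-N1 and 2.90 Å for S2-C9 at the transition state of the carbon to dipole sulfur path. For these two bonds, on average the two forming bonds stand at 24% of their change in bond order.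

Where does each saddle point stand on the way from the two molecules to the ring? The transition state is early in both paths.

What barrier goes with each of these structures? For the energies, the level is ωB97M-V/def2-TZVP//B3LYP-D3(BJ)/def2-SVP in the gas phase and the energies are given in electronic energy, unless something else is named; a barrier is counted from the separated molecules. As computed, going from the carbon to dipole carbon path to the carbon to dipole sulfur path lowers the barrier in electronic energy above the separated molecules at ωB97M-V/def2-TZVP//B3LYP-D3(BJ)/def2-SVP in the gas phase by 13.0 kcal/mol, from 11.7 kcal/mol to -1.3 kcal/mol. With these two barriers in hand, the carbon to dipole sulfur path is favoured over the carbon to dipole carbon path, of the paths computed.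

What separates the two transition states? Take the share of the bonding change that has been made. The mean share of their change in bond order that the two forming bonds have made at the transition state of the carbon to dipole sulfur path, 24%, is smaller than that at the transition state of the carbon to dipole carbon path, 33%.

How evenly do the two new bonds share the work on each path? The synchronicity at the transition state of the carbon to dipole carbon path, 0.89, is larger than that at the transition state of the carbon to dipole sulfur path, 0.81.

The two rings at the end of the paths are a separate question. The reaction energy in electronic energy between the separate, relaxed molecules of the two sides at ωB97M-V/def2-TZVP//B3LYP-D3(BJ)/def2-SVP in the gas phase on the carbon to dipole sulfur path, -55.9 kcal/mol, is lower than that on the carbon to dipole carbon path, -45.1 kcal/mol.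

One thing remains for the reader to weigh: the energies at the level of the geometries themselves. The barrier in electronic energy above the separated molecules at B3LYP-D3(BJ)/def2-SVP in the gas phase on the carbon to dipole carbon path, 5.6 kcal/mol, is higher than that on the carbon to dipole sulfur path, -6.4 kcal/mol.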